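`c1ccc([CH:6]2[CH:9]=[CH:3][CH:2]=[CH:4]2)cc1>>c1ccc([C:6]2=[CH:9][CH:3]=[CH:2][CH2:4]2)cc1`

`FC(F)(F)[CH:6]1[CH:9]=[CH:3][CH:2]=[CH:4]1>>FC(F)(F)[C:6]1=[CH:9][CH:3]=[CH:2][CH2:4]1`

The pair shown is made of two reactions of a single class: from left to right as drawn, a [1,5]-sigmatropic hydrogen shift each time.

Both reactions are built on one five-membered carbon ring, in which C6 is bonded to C9 and C4, C9 to C3, C3 to C2, and C2 to C4. The same atoms change their bonds in the phenyl member and in the trifluoromethyl member. On the left-hand side of each, the ring holds two double bonds and one saturated carbon, C6, which bears H6 and the substituent. On the right-hand side stands an isomer with the same ring: again two double bonds and one saturated carbon, but that carbon is C4, a methylene carbon holding the former H6, and C6 bears the substituent alone. The right-hand side has the H6-C4 bond, which is absent on the left-hand side, and the H6-C6 bond is gone. C6-C9 rises to a double bond and C3-C2 rises to a double bond; C9-C3 drops to a single bond and C2-C4 drops to a single bond. The one group that differs is the substituent: a phenyl group in the phenyl member, a trifluoromethyl group in the trifluoromethyl member. On both sides it is bonded to C6, an atom whose bonds change.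

The structures of reactants and products were optimised once, in the gas phase, and both media use them; a reaction energy is, for both members, the difference between the reactant and the product, each at its lowest located minimum, left-hand side subtracted from right-hand side; the level B3LYP-D3(BJ)/def2-SVP and electronic energy are common to the four reaction energies; a difference of 1.0 kcal/mol or less is too close to call; above that, the lower reaction energy is the more negative or less positive one.

In the gas phase, -7.4 kcal/mol is computed as the reaction energy of the phenyl member, -2.3 kcal/mol as that of the trifluoromethyl member: the phenyl member is lower in reaction energy by 5.1 kcal/mol.

The phenyl member's reaction energy in a conductor-like polarizable continuum model of acetonitrile amounts to -7.9 kcal/mol, the trifluoromethyl member's to -2.2 kcal/mol: the phenyl member is lower in reaction energy by 5.7 kcal/mol.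

The difference, the trifluoromethyl member's reaction energy less the phenyl member's, is what a formal exchange would cost or give: the trifluoromethyl member's reaction forwards together with the phenyl member's backwards.

Between the gas phase and the conductor-like model of acetonitrile the shifts in reaction energy are -0.5 kcal/mol for the phenyl member, +0.1 kcal/mol for the trifluoromethyl member; the difference between the two changes by 0.6 kcal/mol, from +5.1 kcal/mol to +5.7 kcal/mol.

The count for this class covers 146 pairs built from 105 reactions: a pair's difference changes by a median of 0.3 kcal/mol, against 0.4 kcal/mol for a reaction energy alone, both as sizes; in eight pairs out of ten the change is 0.7 kcal/mol or less; ranking is possible in the gas phase for 81 pairs: in the conductor-like model of acetonitrile the ranking comes out the same in 62, opposite in none, too close to call in 19; that count includes this pair.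

If a further pair from the class is to be judged, the difference in the gas phase serves as the estimate in the conductor-like model of acetonitrile, to within 0.7 kcal/mol eight times out of ten; in 62 of the 81 ranked pairs the lower member stays the same; the 0.3 kcal/mol of a difference compares with 0.4 kcal/mol for a reaction energy on its own: larger, though not double; the 0.7 kcal/mol reflects how the differences scatter, not how accurate the continuum model is.

In this pair the difference changes by 0.6 kcal/mol, within the rule's 0.7 kcal/mol; and the phenyl member keeps the lower reaction energy from the gas phase to the conductor-like model of acetonitrile.

How often such an estimate holds was counted on some computed cases of the class; for further cases it may hold less often.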